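Faced with `[H]/[N:4]=[C:7](\C)C[C:5](=O)[CH2:8]O>>C[C:7]1([CH2:8]O)C[C:5](=O)[NH:4]1`, the forecaster thought of a four-membered ring closing in one motion. As drawn, N4 is an imine nitrogen, double-bonded to C7. C7 also carries the methyl group and a methylene carbon, and that methylene carbon leads to the ketone carbon C5. C5 carries C8, the carbon of the hydroxymethyl group. In the product, C8 is bonded to C7, and N4 carries its hydrogen and is bonded to C5, which keeps its oxygen. The ring of the product holds N4, C5, the methylene carbon and C7. C5-N4 forms. C8-C7 forms. C8-C5 breaks, and C7-N4 drops to a single bond.

The forecaster reasoned that the imine nitrogen could attack C5 and build tetrahedral character there. That tetrahedral character was thought to push the hydroxymethyl group off C5. The forecaster argued that C8 would be unable to leave as an anion and would have to slide onto C7. C7 should become electrophilic as the nitrogen lone pair was spent in the new bond to C5. The forecaster judged that building the small ring and moving a carbon group in one motion with no assisting partner would set the barrier. It reasoned that the addition of N4 to C5 would drive the rest, and that the nitrogen-carbon bond should be fairly advanced. The forecaster pictured the migration of C8 as midway. It concluded that a transition state with one bond largely made and the migration midway would be central.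

For the energies that follow, unless something else is named, an energy here is an electronic energy at ωB97M-V/def2-TZVP on geometries from B3LYP-D3(BJ)/def2-SVP in the gas phase, and a barrier is counted from the minimum at the reactant end of the path. The climb to the saddle point comes out as a barrier of 92.3 kcal/mol in electronic energy above the minimum at the reactant end of the path at ωB97M-V/def2-TZVP//B3LYP-D3(BJ)/def2-SVP in the gas phase. The blind forecast of 58.0 kcal/mol for the barrier in electronic energy above the minimum at the reactant end of the path at ωB97M-V/def2-TZVP//B3LYP-D3(BJ)/def2-SVP in the gas phase lies 34.3 kcal/mol under the calculated value. Across the whole path from `[H]/N=C(\C)CC(=O)CO` to `CC1(CO)CC(=O)N1`, the calculation gives a -5.4 kcal/mol reaction energy in electronic energy between the minima at the two ends of the path at ωB97M-V/def2-TZVP//B3LYP-D3(BJ)/def2-SVP in the gas phase. On the course of that path, the path runs in one stage.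

The saddle point has a single imaginary frequency of 799i cm-1, and the reacting atoms C5, N4, C7 and C8 form a ring of four atoms there. Turning to the motion of these atoms, of the stretching of the three forming and breaking bonds in the imaginary mode, C8-C5 makes up 70%. The other two shares are these: of the stretching of the three forming and breaking bonds in the imaginary mode, C5-N4 makes up 17%, and of the stretching of the three forming and breaking bonds in the imaginary mode, C8-C7 makes up 13%.

Beginning with the new contact between nitrogen and carbon, the optimised structure has C5-N4 at 1.61 Å at the transition state. The forecast of 1.70 Å for C5-N4 is 0.09 Å longer than the calculated value and counts as a hit. The finished ring has C5-N4 at 1.37 Å at the product end of the path. At the ketone carbon, the path has C8-C5 at 1.52 Å at the reactant end of the path and then C8-C5 at 2.04 Å at the transition state. The forecast of 2.05 Å for C8-C5 is 0.01 Å longer than the calculated value and counts as a hit. The remaining contact shows C8-C7 at 2.37 Å, and the path ends with C8-C7 at 1.54 Å at the product end of the path.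

Bond orders give a second measure of the same structure, and here the charges are IAO charges and the bond orders are of Wiberg's kind, in the IAO basis, at B3LYP-D3(BJ)/def2-SVP. The saddle point carries a bond order of 0.72 for C5-N4 at the transition state, a bond order of 0.42 for C8-C5 and a bond order of 0.19 for C8-C7. The bond between the imine atoms stands at a bond order of 1.34 for C7-N4.

The atomic charges are best read in pairs. The calculation sets -0.07 e on C8 at the reactant end of the path beside -0.23 e on C8 at the transition state. The next pair is 0.38 e on C5 at the reactant end of the path and 0.42 e on C5 at the transition state. The nitrogen has -0.44 e on N4 at the reactant end of the path and -0.38 e on N4 at the transition state. The last pair is 0.20 e on C7 at the reactant end of the path and 0.29 e on C7 at the transition state.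

How far has each bond come? C5-N4 has made 60% of its change in bond order. C8-C5 has made 57% of its change in bond order. C8-C7 has made 20% of its change in bond order. C5-N4 is further along than C8-C7 at the transition state. The three forming and breaking bonds have made 46% of their change in bond order on average at the transition state. What, then, is the position of the transition state along the path? The blind forecast that the transition state would be central holds: the transition state is central.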